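The forecaster had before it only the drawn structures, the list of bonds that change, the method and the medium. No computed length, energy or charge was available to it. The reaction is `CO/[CH:9]=[CH:5]/[CH:1]=[CH2:4].COC(=O)[CH:7]=[CH2:2]>>COC(=O)[C@@H:7]1[C@H:9](OC)[CH:5]=[CH:1][CH2:4][CH2:2]1`. In the naming used below, partner A is `[CH2:4]=[CH:1]/[CH:5]=[CH:9]/OC`, which bears C1, C4, C5 and C9, and partner B is `[CH2:2]=[CH:7]C(=O)OC`, which bears C2 and C7. In partner A a methoxy group stands on C9, and C4 is the unsubstituted methylene end of the four-carbon chain. In partner B the ester group stands on C7, and C2 is the methylene end. Two new bonds close a ring of six atoms: C4-C2 forms and C9-C7 forms. Within the chain of partner A, C1-C5 rises to a double bond, while C4-C1 drops to a single bond and C5-C9 drops to a single bond. In partner B, C2-C7 drops to a single bond. The transition state treated here is the endo one, with partner A in its s-cis form.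

From these structures the forecaster reasoned that the methoxy group would push electron density into the chain of partner A and that the ester group would draw density out of partner B. It reasoned that such a polarised pairing should bring the barrier below that of the unsubstituted parent reaction. The forecaster expected the dispersion correction and the small basis set to bring the electronic barrier down further. On the geometry, the forecaster expected the two new bonds to be unequally developed at the saddle point. The bond between the two unsubstituted ends, C4-C2, should in its view be the more advanced one, whereas C9-C7, joining the two substituted carbons, should stay long. The forecaster thought the reaction would release a great deal of energy, and it reasoned that the transition state should therefore come early, with both forming bonds still longer than in the product.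

The geometry is the natural place to begin. The calculation locates a saddle point with a single imaginary frequency of 464i cm-1, and it gives 2.02 Å for C4-C2 and 2.56 Å for C9-C7 at the transition state. For reference, the finished ring has C4-C2 measuring 1.54 Å at the product end of the path and C9-C7 measuring 1.58 Å. How far each bond has come can be put in terms of bond orders, for which the bond orders are of Wiberg's kind, in the IAO basis and the charges are IAO charges, at B3LYP-D3(BJ)/def2-SVP. By this count C4-C2 stands at 49% of its change in bond order at the transition state, and C9-C7 stands at 21% of its change in bond order. According to the calculation, the two forming bonds have made 35% of their change in bond order on average. The motion across the saddle point is described by the imaginary mode, in which C4-C2 makes up 86% of the stretching of the two forming bonds in the imaginary mode. Following the path, the calculation finds that along the path the bonds change in one stage. On the flow of charge between the two molecules, the calculation finds that partner A has given up 0.18 e of charge at the transition state.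

The energies come next, and their convention needs stating: barriers are counted from the separated molecules; unless something else is named they are given in electronic energy, in the gas phase, at PBE0-D3(BJ)/def2-SVP//B3LYP-D3(BJ)/def2-SVP. The calculation gives a 6.9 kcal/mol barrier in electronic energy above the separated molecules at PBE0-D3(BJ)/def2-SVP//B3LYP-D3(BJ)/def2-SVP in the gas phase. The choice of method matters for this quantity: on this one geometry the barrier in electronic energy above the separated molecules in the gas phase comes to 8.6 kcal/mol at B3LYP-D3(BJ)/def2-SVP, 12.3 kcal/mol at ωB97M-V/def2-SVP, 12.6 kcal/mol at ωB97X-D/def2-SVP, 16.5 kcal/mol at ωB97X-D/def2-TZVP and 6.9 kcal/mol at PBE0-D3(BJ)/def2-SVP. For the overall change the calculation gives a reaction energy of -49.7 kcal/mol in electronic energy between the separate, relaxed molecules of the two sides at PBE0-D3(BJ)/def2-SVP//B3LYP-D3(BJ)/def2-SVP in the gas phase. The barrier can also be split into what each molecule pays and what the pair receives. The calculation gives 17.8 kcal/mol of electronic energy to distort partner A into its transition-state shape at B3LYP-D3(BJ)/def2-SVP in the gas phase. It gives 10.9 kcal/mol of electronic energy to distort partner B into its transition-state shape at B3LYP-D3(BJ)/def2-SVP in the gas phase. Set against these is an electronic interaction energy of -20.0 kcal/mol between the two distorted partners at the transition state at B3LYP-D3(BJ)/def2-SVP in the gas phase.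

The verdicts can now be taken item by item. On the height of the barrier, the blind forecast of 13.0 kcal/mol for the barrier in electronic energy above the separated molecules at PBE0-D3(BJ)/def2-SVP//B3LYP-D3(BJ)/def2-SVP in the gas phase came out 6.1 kcal/mol too high. On the bond between the two methylene ends, the blind forecast of 2.10 Å for C4-C2 at the transition state came out 0.08 Å too long, which counts as a hit. On the bond between the two substituted carbons, the forecast of 2.50 Å for C9-C7 came out 0.06 Å too short, which counts as a hit. On the place of the saddle point along the path, the blind forecast that the transition state would be early holds: this is an early transition state. With the geometries unchanged, a better level, ωB97M-V/def2-TZVP, gives this step a barrier of 16.1 kcal/mol and a reaction energy of -42.1 kcal/mol.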